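`C/[N+:9]([CH2-:8])=[CH:2]/C#N.CN(C)[CH:1]=[CH2:3]`

C2-C3 and C8-C1 are the two bonds you have to make, and you can find their atoms in the step as drawn: `C/[N+:9]([CH2-:8])=[CH:2]/C#N.CN(C)[CH:1]=[CH2:3]>>CN(C)[C@@H:1]1[CH2:8][N:9](C)[C@H:2](C#N)[CH2:3]1`. The step drawn here, read from left to right, is a 1,3-dipolar cycloaddition of an azomethine ylide to an alkene.

What is the dipole here? It is `[CH2-:8]/[N+:9](C)=[CH:2]\C#N`, a chain of three atoms: C8, N9 and C2. C8 is a methylene end with a formal negative charge. N9 carries the formal positive charge and a methyl group, and it is double-bonded to C2. C2 bears one hydrogen and the cyano group. And the alkene? That is `[CH2:3]=[CH:1]N(C)C`, where C1 bears one hydrogen and the dimethylamino group and C3 is the methylene end. On the product side you have `CN(C)[C@H:1]1[CH2:3][C@@H:2](C#N)[N:9](C)[CH2:8]1`, a five-membered ring of four carbons and one nitrogen, with both formal charges gone. The new bond C8-C1 joins the methylene end of the dipole to the carbon with the dimethylamino group. The new bond C2-C3 joins the carbon with the cyano group to the methylene end of the alkene. Which bonds are gone? No bond is drawn as broken outright. C3-C1 drops to a single bond, and the carbon-nitrogen double bond of the dipole is a single bond in the product. C1 and C2 are stereocentres in the product, each with its configuration drawn.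

One set of geometries, optimised at B3LYP-D3(BJ)/def2-SVP, serves both levels; the comparison is of electronic energies in the gas phase; each reaction energy is taken between the separate, relaxed molecules of the two sides. This step's reaction energy is -49.6 kcal/mol at B3LYP-D3(BJ)/def2-SVP and -57.6 kcal/mol at ωB97M-V/def2-TZVP: a shift of -8.0 kcal/mol. Over 449 counted steps of this class, the same change of level shifts the reaction energy by -6.9 kcal/mol in the median, by -8.5 kcal/mol to -5.0 kcal/mol in eight of ten; this step is among those counted and lies inside that span. For a further step in this class, take 6.9 kcal/mol off its reaction energy at B3LYP-D3(BJ)/def2-SVP to estimate the one at ωB97M-V/def2-TZVP; 1.9 kcal/mol is the margin, as far as that span reaches from the median; it is the shift's spread that the margin measures: how near either level comes to the true value is another matter. On this step: -49.6 kcal/mol less 6.9 kcal/mol gives -56.5 kcal/mol; the value computed at ωB97M-V/def2-TZVP is -57.6 kcal/mol, a gap of 1.1 kcal/mol, inside the margin.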